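`COCC[C@@:4]1([O:3]C)[N:1]=[N:7]1`

C4-N1, C4-N7 and N1-N7 are the bonds at stake in `COCC[C@@:4]1([O:3]C)[N:1]=[N:7]1>>COCC[C:4][O:3]C.[N:1]#[N:7]`. The step drawn here, read from left to right, is a loss of dinitrogen from a diazirine to a carbene.

The reactant `COCC[C:4]1([O:3]C)[N:1]=[N:7]1` is built on a three-membered ring of one carbon and two nitrogen atoms. C4 is the ring carbon. N1 and N7 are the ring nitrogens, joined to each other by a double bond as drawn, and each is joined to C4 by a single bond. C4 carries no hydrogen. Its two bonds outside the ring go to O3 and to a carbon chain. O3 is the oxygen of a methoxy group, with a methyl group as its other neighbour. The chain consists of two methylene groups in a row, and they link C4 to a second methoxy group at the chain's end. This chain and its methoxy group are drawn alike on each side of the arrow.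

Across the arrow, C4-N1 breaks and C4-N7 breaks in the same step, and the ring opens with them. Two bonds break, and no new bond between separate atoms is drawn. N1-N7, drawn double in the ring, is drawn triple in `N#N`, a molecule of two atoms that holds nothing else. What is new in `C[O:3][C:4]CCOC` is C4 itself: it is the carbene carbon, with two bonds, one to O3 and one to the chain, and this molecule holds no ring. The bond C4-O3 is drawn single on each side of the arrow. No hydrogen moves.

Both barriers count from the reactant at its lowest located minimum, at B3LYP-D3(BJ)/def2-SVP in the gas phase, with geometries and harmonic frequencies of that level; in this class one molecule passes through the saddle point. Zero-point energy is what a molecule's vibrations keep at absolute zero; a barrier takes in its change from starting point to saddle point. The barrier goes from 29.6 kcal/mol in electronic energy to 27.3 kcal/mol with zero-point energy: by -2.3 kcal/mol. In the 53 reactions counted for this class the median correction is -2.0 kcal/mol, four in five from -2.4 kcal/mol to -1.7 kcal/mol. Among these reactions a correction of -2.0 kcal/mol brought the electronic barrier to the one with zero-point energy, within a margin of 0.4 kcal/mol, in at least four cases in five. What the median correction gives here, 27.6 kcal/mol, misses the computed 27.3 kcal/mol by 0.3 kcal/mol: inside the margin.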